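In `[O:7]=[CH2:9].C=C(C)[CH:6]([OH:3])[C:5](=C)C>>C=[C:5](C)[CH2:9][OH:7].C=C(C)[CH:6]=[O:3]` the bonds to be made are C9-C5 and O7-H3, and the bonds to be broken are C5-C6 and H3-O3. A carbon-carbon bond forms, a hydrogen-oxygen bond forms, a carbon-carbon bond breaks, a hydrogen-oxygen bond breaks, a carbon-oxygen single bond becomes a double bond and a carbon-oxygen double bond becomes a single bond: this pattern the step shares with the other members of its class, steps that start from two molecules, all from a public data set, all recomputed alike. The sorting looks at the changing bonds and at which of them share an atom, at nothing beyond in the molecules; the members hold up to 10 non-hydrogen atoms. One reactant, `[CH2:9]=[O:7]`, is formaldehyde: C9 bears two hydrogens and is doubly bound to O7. The other, `C=C(C)[CH:6]([OH:3])[C:5](=C)C`, is an open-chain secondary alcohol. Its carbinol carbon C6 bears O3, one hydrogen and two alkenyl groups of the same kind, and O3 carries H3 as the hydroxyl hydrogen. C5 is the carbon by which one of these alkenyl groups is attached to C6; it bears a methyl group and is doubly bound to a methylene end. In the same step C6-O3 rises to a double bond and C9-O7 drops to a single bond. At the saddle point the reacting atoms form a ring of six atoms, taken round as C5, C6, O3, H3, O7 and C9. New in `C=[C:5](C)[CH2:9][OH:7]`, an allylic alcohol, is the carbon C9 with the alkenyl carbon C5 as a neighbour and with O7 as a hydroxyl oxygen that carries the former H3. New in `C=C(C)[CH:6]=[O:3]`, an unsaturated aldehyde, is the carbonyl group at C6, whose carbon now bears O3, one hydrogen and one alkenyl group. Counted from the separated molecules: electronic energies, gas phase, geometries from B3LYP-D3(BJ)/def2-SVP throughout. At M06-2X/def2-TZVP this step's barrier is 47.6 kcal/mol, at ωB97M-V/def2-TZVP 50.1 kcal/mol: a move by +2.5 kcal/mol. Its class, 119 steps computed alike, has a median of +1.4 kcal/mol for that change, with eight of ten from -0.2 kcal/mol to +2.2 kcal/mol: this step lies over the upper end of that span. The class moves by +1.4 kcal/mol in the median, by less than its allowance; on a single step the median may help or not; the barrier at ωB97M-V/def2-TZVP of a next step computed alike is estimated by its barrier at M06-2X/def2-TZVP with the class's median added, give or take 1.6 kcal/mol: in the class itself that held for eight of ten or more of the steps. This step itself: 47.6 kcal/mol at M06-2X/def2-TZVP against 50.1 kcal/mol at ωB97M-V/def2-TZVP, 2.5 kcal/mol apart; with the median added 49.0 kcal/mol, 1.1 kcal/mol apart: within the allowance; the allowance is the longer of the span's two sides from the median, so a step beyond the end nearer the median can still lie within the allowance. This step is itself among the 119 steps counted.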